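In `CO[C:4]1=[CH:3]C[CH:7]=[CH:1]1.c1coc(C[CH:2]=[O:8])n1>>CO[C:4]1=[CH:1][C@@H:7]2C[C@H:3]1[O:8][C@@H:2]2Cc1ncco1`, a methoxy group stands on C4 of the five-membered diene ring, and C4 is bonded to C3 on one side and to C1 on the other. C3 and C7 are the ends of the diene, and a methylene group bridges them. In the aldehyde, C2 carries a hydrogen and a methylene group that links it to an oxazole ring, and O8 is the aldehyde oxygen. The step drawn here, read from left to right, is a hetero-Diels-Alder reaction of a diene with a heterodienophile. Two bonds form, C7-C2 and C3-O8. C1-C4 rises to a double bond, while C7-C1, C4-C3 and C2-O8 each drop to a single bond.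

The saddle point and the minima on both sides were optimised at B3LYP-D3(BJ)/def2-SVP in the gas phase. At the saddle point the reacting atoms form a ring of six atoms, and the shape is endo. Every other level named here is a single point on those geometries. How high is the barrier at the level of the geometry? What does each further level give, and how far does each number stand from that first one?

What follows is electronic energy at B3LYP-D3(BJ)/def2-SVP in the gas phase, with each barrier counted from the separated molecules, wherever nothing else is named. The reacting pair meets a barrier of 15.5 kcal/mol at B3LYP-D3(BJ)/def2-SVP in the gas phase, in electronic energy, above the separated molecules. A first single point returns a barrier of 13.9 kcal/mol at B3LYP-D3(BJ)/6-31G(d)//B3LYP-D3(BJ)/def2-SVP in the gas phase, in electronic energy, above the separated molecules. The next basis set in the series brings a barrier of 19.5 kcal/mol at B3LYP-D3(BJ)/def2-TZVP//B3LYP-D3(BJ)/def2-SVP in the gas phase, in electronic energy, above the separated molecules. A second functional yields a barrier of 12.7 kcal/mol at PBE0-D3(BJ)/def2-SVP//B3LYP-D3(BJ)/def2-SVP in the gas phase, in electronic energy, above the separated molecules. A third functional gives a barrier of 16.9 kcal/mol at M06-2X/6-31G(d)//B3LYP-D3(BJ)/def2-SVP in the gas phase, in electronic energy, above the separated molecules. The series closes with a barrier of 20.0 kcal/mol at ωB97M-V/def2-TZVP//B3LYP-D3(BJ)/def2-SVP in the gas phase, in electronic energy, above the separated molecules.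

Now the reaction energies, taken in the same order of levels. The series opens with a -12.9 kcal/mol reaction energy at B3LYP-D3(BJ)/def2-SVP in the gas phase, in electronic energy, between the separate, relaxed molecules of the two sides. The first single point returns a -14.2 kcal/mol reaction energy at B3LYP-D3(BJ)/6-31G(d)//B3LYP-D3(BJ)/def2-SVP in the gas phase, in electronic energy, between the separate, relaxed molecules of the two sides. The next basis set brings a -6.4 kcal/mol reaction energy at B3LYP-D3(BJ)/def2-TZVP//B3LYP-D3(BJ)/def2-SVP in the gas phase, in electronic energy, between the separate, relaxed molecules of the two sides. The second functional yields a -21.5 kcal/mol reaction energy at PBE0-D3(BJ)/def2-SVP//B3LYP-D3(BJ)/def2-SVP in the gas phase, in electronic energy, between the separate, relaxed molecules of the two sides. The third gives a -20.1 kcal/mol reaction energy at M06-2X/6-31G(d)//B3LYP-D3(BJ)/def2-SVP in the gas phase, in electronic energy, between the separate, relaxed molecules of the two sides. The series closes with a -15.0 kcal/mol reaction energy at ωB97M-V/def2-TZVP//B3LYP-D3(BJ)/def2-SVP in the gas phase, in electronic energy, between the separate, relaxed molecules of the two sides.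

What separates each barrier from the one at the level of the geometry? For the first single point, in electronic energy in the gas phase, the change from B3LYP-D3(BJ)/def2-SVP to B3LYP-D3(BJ)/6-31G(d)//B3LYP-D3(BJ)/def2-SVP lowers the barrier, counted from the separated molecules, by 1.6 kcal/mol. For the next basis set, in electronic energy in the gas phase, the change from B3LYP-D3(BJ)/def2-SVP to B3LYP-D3(BJ)/def2-TZVP//B3LYP-D3(BJ)/def2-SVP raises the barrier, counted from the separated molecules, by 4.0 kcal/mol. With the second functional, in electronic energy in the gas phase, the change from B3LYP-D3(BJ)/def2-SVP to PBE0-D3(BJ)/def2-SVP//B3LYP-D3(BJ)/def2-SVP lowers the barrier, counted from the separated molecules, by 2.8 kcal/mol. With the third, in electronic energy in the gas phase, the change from B3LYP-D3(BJ)/def2-SVP to M06-2X/6-31G(d)//B3LYP-D3(BJ)/def2-SVP raises the barrier, counted from the separated molecules, by 1.4 kcal/mol. For the closing level of the series, in electronic energy in the gas phase, the change from B3LYP-D3(BJ)/def2-SVP to ωB97M-V/def2-TZVP//B3LYP-D3(BJ)/def2-SVP raises the barrier, counted from the separated molecules, by 4.5 kcal/mol.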